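Two paths leave from one ring, `C[C:7]1=[C:4](c2c(F)c(F)c(F)c(F)c2F)[CH2:2][O:9][S@@:8](=O)[CH2:3]1` on the exo path and `C[C:7]1=[C:4](c2c(F)c(F)c(F)c(F)c2F)[CH2:2][O:9][S@:8](=O)[CH2:3]1` on the endo path, and the two drawings differ in one mark alone, the configuration at S8. They are mirror images, and the hand drawn is arbitrary: either enantiomer can take either path. All the connectivity is shared. Going round the ring, six atoms are met: C7, C4, C2, O9, S8 and C3. C7 carries a methyl group, C4 carries the pentafluorophenyl group, and a double bond joins C7 to C4. C2 and C3 are the two methylene carbons of the ring; C2 is tied to O9 and C3 is tied to S8, and S8 also bears an oxygen outside the ring. The reaction as drawn for the exo path is `C[C:7]1=[C:4](c2c(F)c(F)c(F)c(F)c2F)[CH2:2][O:9][S@@:8](=O)[CH2:3]1>>C[C:7]([C:4](c1c(F)c(F)c(F)c(F)c1F)=[CH2:2])=[CH2:3].O=[S:8]=[O:9]`. The endo path has the same bond changes and ends in the same two products, the diene `C=C(C)C(=C)c1c(F)c(F)c(F)c(F)c1F` and sulfur dioxide `O=S=O`.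

Two bonds break, C3-S8 and C2-O9, and the ring opens. C3-C7 rises to a double bond. C4-C2 rises to a double bond. C7-C4 drops to a single bond. O9-S8 rises to a double bond, and the oxygen outside the ring stays on S8. The fork therefore lies in no bond of the drawing: each path breaks and remakes the same ones. What separates the paths is the name that each transition state carries, exo or endo, and in each of them the reacting atoms form a ring of six atoms.

Several questions stand open. How high is each transition state above its reactant? How far apart do the two barriers stand? Do the two paths end at different energies? How far along the way does each transition state sit, and do the breaking bonds or the charges on the ring atoms differ from one path to the other?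

Throughout, barriers are counted from the reactant at its lowest located minimum; unless something else is named they are given in electronic energy, in the gas phase, at ωB97M-V/def2-TZVP//B3LYP-D3(BJ)/def2-SVP. In the calculation, going from the exo path to the endo path lowers the barrier in electronic energy above the reactant at its lowest located minimum at ωB97M-V/def2-TZVP//B3LYP-D3(BJ)/def2-SVP in the gas phase by 2.8 kcal/mol, from 27.7 kcal/mol to 24.9 kcal/mol. On these barriers, the endo path is favoured over the exo path, of the paths computed.

The end of each path is the next question, with one pair of products reached from each reactant. The reaction energy in electronic energy between the separate, relaxed molecules of the two sides at ωB97M-V/def2-TZVP//B3LYP-D3(BJ)/def2-SVP in the gas phase on the exo path, 10.6 kcal/mol, and that on the endo path, 10.6 kcal/mol, are about the same.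

Next comes the saddle point of each path, and with it the measures of bonding. The charges are IAO charges and the bond orders are of Wiberg's kind, in the IAO basis, at B3LYP-D3(BJ)/def2-SVP. Along the reaction coordinate, the transition state is central in both paths. Set side by side, the two paths are about the same in the mean share of their change in bond order that the two breaking bonds have made, the charge on C3, the charge on C2, the charge on O9, the charge on S8 and the synchronicity, all at the transition state.

Beside the first pair of barriers stands a second, where the barrier in electronic energy above the reactant at its lowest located minimum at B3LYP-D3(BJ)/def2-SVP in the gas phase on the exo path, 22.8 kcal/mol, is higher than that on the endo path, 20.5 kcal/mol.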